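`[Au+:2]<-1(<-[C:5]2N(CCN2c2c(cc(C)cc2C)C)c2c(C)cc(C)cc2C)<-[C:3](#[C:1]1C)c1c([NH2:4])ccc(c1)OC(c1[nH]c(cc1)C(OCC)=O)=O`

The organic partner is an aryl alkyne that sits on Au2 through C3 and C1, with a methyl group on C1, an amino group N4 on the ring carbon next to the one holding C3, and, para to N4, an ester link out to a pyrrole that bears an ethyl ester: `[Au+:2]<-1(<-[C:5]2N(CCN2c2c(cc(C)cc2C)C)c2c(C)cc(C)cc2C)<-[C:3](#[C:1]1C)c1c([NH2:4])ccc(c1)OC(c1[nH]c(cc1)C(OCC)=O)=O>>[Au:2](<-[C:5]1N(c2c(cc(C)cc2C)C)CCN1c1c(C)cc(C)cc1C)[C:3]1=[C:1]([NH2+:4]c2c1cc(cc2)OC(=O)c1ccc(C(=O)OCC)[nH]1)C`. An arrow shows a ligand atom that lends electrons to the metal, and neighbouring carbons with arrows are held side-on as one unit. The ligands of Au2 at the start include a dimesityl imidazolidinylidene carbene. What happens here is the attack of an ortho heteroatom on an aryl alkyne bound to gold. By the drawing, C1-N4 forms, and Au2-C1 breaks. That gives an indole frame on the benzene ring, with gold on C3 and the carbene carbon C5, and N4 holding both hydrogens and the positive charge. Both geometries and energies were computed with a neural network potential, OrbMol v2. The whole is a singly charged cation, taken without a counterion.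

The forecaster saw the structures, the type of step, the method and a remark on the start, but no number. The forecaster took the carbene for a strong donor that held gold linear, and judged that its mesityl walls added little penalty and only slightly tempered the pull of the cationic alkyne. It put the main cost in the reach of N4 to C1, where the rigid aryl-alkyne unit had to bend substantially. It expected gold to slip toward C3 as C1 took on cationic character, helped by the methyl group, and reasoned that the amine lone pair stayed free, only slightly dulled by the para acyloxy group, while the distant pyrrole ester hardly mattered. From all of this the forecaster expected a moderate barrier. It reasoned that the product gained a strong carbon-nitrogen sigma bond, a gold-carbon sigma bond and a nearly aromatic indole ring, yet with no base at hand the proton stayed on a charged nitrogen that had lost its lone pair and could not give it to the ring, and it judged that this capped the exothermicity. The forecaster judged that a moderately exothermic step put the saddle point somewhat early to central, with C1-N4 still clearly longer than a finished bond and Au2-C1 stretched as gold moved to an almost terminal spot on C3.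

Now the calculation. OrbMol v2 was fitted to ωB97M-V/def2-TZVPD, and a small network trained at this level on like steps corrected its electronic energies. The electronic energies hold no zero-point energy. Barriers count from the first minimum, as gas-phase electronic energy, except where stated. The step has a 14.6 kcal/mol barrier in electronic energy. A single initial conformer stands behind the barrier. The end form then sits behind a return barrier of 19.6 kcal/mol in electronic energy. The end lies 5.0 kcal/mol below the start in electronic energy. Then comes 15.6 kcal/mol as the free energy of activation at 298 K and one atmosphere (Grimme's treatment of low modes). In free energy at 298 K, the end minus the start is -0.4 kcal/mol. The correction enters the electronic energy only, and the thermal terms are the potential's own.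

Track the forming bond first. At the transition state C1-N4 is 2.30 Å, in the product form 1.52 Å. Au2-C1 passes from 2.24 Å through 2.74 Å at the transition state to 3.08 Å. Then the gold end of the alkyne. At the saddle point Au2-C3 measures 2.08 Å; it is 2.24 Å in the reactant form and 2.04 Å in the product form. In the reactant form C3-C1 is 1.23 Å, at the transition state 1.26 Å, in the product form 1.33 Å. At the saddle point the angle Au2-C3-C1 comes to 108°; it is 74° in the reactant form and 131° in the product form. Last, the carbene carbon. The angle C5-Au2-C3 is 173° at the saddle point and 174° in the product form. Au2-C5 runs from 2.04 Å in the reactant form to 2.03 Å at the saddle and to 2.04 Å in the product form. Just this one step of the cycle was calculated.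

Now the forecast beside all that. On the barrier in electronic energy the forecaster named 13.0 kcal/mol, which is 1.6 kcal/mol too low. The guess of -14.0 kcal/mol for the end minus the start in electronic energy lay 9.0 kcal/mol too low. The forecast of 1.98 Å for C1-N4 in the transition structure came out 0.32 Å too short. The guess for Au2-C1 at the saddle, 2.72 Å, was 0.02 Å too short.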